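`C[Se@@:9]([CH2:8][C:5]([N+](=O)[O-])=[CH2:6])=[O:1]`

Both reactions share one skeleton: a selenium atom, Se9, carries a methyl group and the oxygen O1, and it is bonded through the methylene C8 to C5, which is joined by a double bond to the methylene C6. The nitro member is drawn as `C[Se@@:9]([CH2:8][C:5]([N+](=O)[O-])=[CH2:6])=[O:1]>>C[Se:9][O:1][CH2:6][C:5]([N+](=O)[O-])=[CH2:8]`, the tert-butoxy member as `CC(C)(C)O[C:5](=[CH2:6])[CH2:8][Se@@:9](C)=[O:1]>>CC(C)(C)O[C:5]([CH2:6][O:1][Se:9]C)=[CH2:8]`. In each, C6-O1 forms and C8-Se9 breaks in the same step, while C5-C8 rises to a double bond, C6-C5 drops to a single bond and Se9-O1 drops to a single bond. In each, the reacting atoms form a ring of five atoms at the transition state.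

One group differs, and it sits on C5: a nitro group in one member, a tert-butoxy group in the other. C5 itself gains and loses no bond as drawn. It stands next to C6, which takes the new bond to O1, and next to C8, which gives up its bond to Se9. How high is the barrier with each group on C5? And how do C6-O1 and C8-Se9 stand at each transition state?

The barrier comes up for settling now. What follows is electronic energy at ωB97M-V/def2-TZVP on geometries from B3LYP-D3(BJ)/def2-SVP in the gas phase wherever nothing else is named, with each barrier counted from the reactant at its lowest located minimum. In the calculation, from the tert-butoxy member to the nitro member the barrier in electronic energy above the reactant at its lowest located minimum at ωB97M-V/def2-TZVP//B3LYP-D3(BJ)/def2-SVP in the gas phase goes down by 11.8 kcal/mol, from 23.6 kcal/mol to 11.8 kcal/mol.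

Next come the two transition states, bond by bond. By bond order is meant the Wiberg bond order in the IAO basis, by charge the IAO charge, at B3LYP-D3(BJ)/def2-SVP. The new bond joins O1 to C6, a neighbour of C5. In the optimised structures, C6-O1 at the transition state of the nitro member, 2.00 Å, is shorter than that bond at the transition state of the tert-butoxy member, 2.16 Å.

The breaking bond starts at C8, the other neighbour of C5. At that bond, C8-Se9 at the transition state of the tert-butoxy member, 2.56 Å, is longer than that bond at the transition state of the nitro member, 2.31 Å. Which of the two bonds has come further in the tert-butoxy member? At the transition state of the tert-butoxy member, C8-Se9 is further along than C6-O1.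

Where on the path does each transition state stand? The transition state of the nitro member is early, and the transition state of the tert-butoxy member is central.

What charge do the reacting atoms carry at these points? At the carbon that takes the new bond, the charge on C6 at the transition state of the nitro member, -0.14 e, is more positive than that at the transition state of the tert-butoxy member, -0.21 e. At selenium, the charge on Se9 at the transition state of the nitro member, 0.85 e, is more positive than that at the transition state of the tert-butoxy member, 0.73 e. For the carbon that gives up its bond to selenium, the charge on C8 at the transition state of the tert-butoxy member, -0.32 e, and that at the transition state of the nitro member, -0.31 e, are about the same.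

Where does the step end? As computed, the reaction energy in electronic energy between the separate, relaxed molecules of the two sides at ωB97M-V/def2-TZVP//B3LYP-D3(BJ)/def2-SVP in the gas phase for the tert-butoxy member, -12.8 kcal/mol, is higher than that for the nitro member, -13.9 kcal/mol.

Does the C8-Se9 distance at the transition state go along with the barrier in this pair?

In this pair the lower barrier in electronic energy above the reactant at its lowest located minimum at ωB97M-V/def2-TZVP//B3LYP-D3(BJ)/def2-SVP in the gas phase goes with the shorter C8-Se9 distance at the transition state.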